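Let us put the step on the board and read it slowly: `C[C:6]1(C)[C:5](F)=[CH:4][CH2:3][S:8]1(=O)=O>>C[C:6](C)=[C:5](F)[CH:4]=[CH2:3].O=[S:8]=O`. The drawn ring has five members, one of them sulfur. S8 carries two oxygens and is bonded to C6 and to C3. C6 bears two methyl groups, and it is bonded to C5, which bears the fluorine. C5 is double-bonded to C4, and C4 is bonded to C3, a plain methylene.

Comparing the two sides, we see that two bonds break, C6-S8 and C3-S8. In the drawing, C6-C5 rises to a double bond, C4-C3 rises to a double bond, and C5-C4 drops to a single bond. The step drawn here, read from left to right, is a cheletropic loss of sulfur dioxide from a 3-sulfolene to a diene.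

So there is one saddle point between these two ends. How high does it stand, and which number do we call its barrier? We need a convention before we write any energy on the board. Unless something else is named, an energy here is an electronic energy at ωB97M-V/def2-TZVP on geometries from B3LYP-D3(BJ)/def2-SVP in the gas phase and a barrier is counted from the reactant at its lowest located minimum.

On that footing, the calculation finds a barrier of 35.2 kcal/mol in electronic energy above the reactant at its lowest located minimum at ωB97M-V/def2-TZVP//B3LYP-D3(BJ)/def2-SVP in the gas phase. Now we walk through the kinds of energy, one at a time. Zero-point energy comes in with a barrier of 33.1 kcal/mol in electronic energy with zero-point energy above the reactant at its lowest located minimum at ωB97M-V/def2-TZVP//B3LYP-D3(BJ)/def2-SVP in the gas phase.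

The enthalpy of activation is the difference in enthalpy between the saddle point and the reactant, with vibrational and thermal terms included. For this step we write down a barrier of 33.5 kcal/mol in enthalpy above the reactant at its lowest located minimum at ωB97M-V/def2-TZVP//B3LYP-D3(BJ)/def2-SVP in the gas phase. Free energy comes next, and the board gets a barrier of 32.7 kcal/mol in free energy (harmonic, 1 atm) above the reactant at its lowest located minimum at ωB97M-V/def2-TZVP//B3LYP-D3(BJ)/def2-SVP in the gas phase. A new treatment of the low modes brings a barrier of 32.6 kcal/mol in free energy (low modes after Grimme, 1 atm) above the reactant at its lowest located minimum at ωB97M-V/def2-TZVP//B3LYP-D3(BJ)/def2-SVP in the gas phase. The standard state is the last choice of this kind, and here we note a barrier of 32.7 kcal/mol in free energy (harmonic, 1 M) above the reactant at its lowest located minimum at ωB97M-V/def2-TZVP//B3LYP-D3(BJ)/def2-SVP in the gas phase. Its partner entry is a barrier of 32.6 kcal/mol in free energy (low modes after Grimme, 1 M) above the reactant at its lowest located minimum at ωB97M-V/def2-TZVP//B3LYP-D3(BJ)/def2-SVP in the gas phase.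

We can also make these comparisons at the level of the geometries. There, the barrier, counted from the reactant at its lowest located minimum, falls by 1.7 kcal/mol when enthalpy takes the place of electronic energy at B3LYP-D3(BJ)/def2-SVP in the gas phase. Likewise, the barrier, counted from the reactant at its lowest located minimum, falls by 2.5 kcal/mol when free energy (harmonic, 1 atm) takes the place of electronic energy at B3LYP-D3(BJ)/def2-SVP in the gas phase.

What happens if we leave the structures alone and change the level? With the saddle point and the minima on both sides kept as optimised at B3LYP-D3(BJ)/def2-SVP, the barrier in electronic energy above the reactant at its lowest located minimum in the gas phase comes to 21.0 kcal/mol at B3LYP-D3(BJ)/def2-SVP, 23.0 kcal/mol at B3LYP/6-31G(d), 30.0 kcal/mol at ωB97X-D/def2-SVP and 35.2 kcal/mol at ωB97M-V/def2-TZVP. Two of these entries deserve a line each against the level of the geometries. Set against B3LYP-D3(BJ)/def2-SVP, B3LYP/6-31G(d)//B3LYP-D3(BJ)/def2-SVP raises the barrier, counted from the reactant at its lowest located minimum, by 2.0 kcal/mol; both barriers are in electronic energy in the gas phase. Set against B3LYP-D3(BJ)/def2-SVP, ωB97X-D/def2-SVP//B3LYP-D3(BJ)/def2-SVP raises the barrier, counted from the reactant at its lowest located minimum, by 9.0 kcal/mol; both barriers are in electronic energy in the gas phase.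

What does a continuum around the molecule do to the barrier? We take acetonitrile to begin with. At B3LYP-D3(BJ)/def2-SVP, in electronic energy, a conductor-like polarizable continuum model of acetonitrile in place of the gas phase moves the barrier, counted from the reactant at its lowest located minimum, by 0.4 kcal/mol: the two values count as about the same. At B3LYP-D3(BJ)/def2-SVP, in electronic energy, the SMD (solvation model based on density) continuum model of acetonitrile in place of the gas phase moves the barrier, counted from the reactant at its lowest located minimum, by 0.3 kcal/mol: the two values count as about the same. Toluene is the other medium we have. At B3LYP-D3(BJ)/def2-SVP, in electronic energy, a conductor-like polarizable continuum model of toluene in place of the gas phase moves the barrier, counted from the reactant at its lowest located minimum, by 0.3 kcal/mol: the two values count as about the same. At B3LYP-D3(BJ)/def2-SVP, in electronic energy, the SMD (solvation model based on density) continuum model of toluene in place of the gas phase moves the barrier, counted from the reactant at its lowest located minimum, by 0.2 kcal/mol: the two values count as about the same.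

Where does the step lead? The step shows a reaction energy of 11.5 kcal/mol in electronic energy between the minima at the two ends of the path at ωB97M-V/def2-TZVP//B3LYP-D3(BJ)/def2-SVP in the gas phase. It also shows a reaction energy of -1.6 kcal/mol in electronic energy between the minima at the two ends of the path at B3LYP-D3(BJ)/def2-SVP in the gas phase.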